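`C[N+:7](=[CH2:3])[CH-:5]/[CH:8]=[C:10](/C=O)[CH3:9]`

Two bonds to hydrogen have to change: H9-C3 forms and H9-C9 breaks, in the reaction `C[N+:7](=[CH2:3])[CH-:5]/[CH:8]=[C:10](/C=O)[CH3:9]>>C[N:7]([CH3:3])/[CH:5]=[CH:8]\[C:10](C=O)=[CH2:9]`. The step drawn here, read from left to right, is a [1,6] shift of hydrogen from a methyl group, cis to the dipole on the far carbon of the vinyl group, to the methylene end of a vinyl azomethine ylide, giving an N-methyl-1-aminodiene.

On the left, N7 carries a formal positive charge and a methyl group, and it is double-bonded to C3 and single-bonded to C5. C5 bears the formal negative charge and is joined to C8. C8 is double-bonded to C10, and C10 bears the formyl group and the methyl carbon C9, which holds H9. The atoms involved run as a chain from C9 through C10, C8, C5 and N7 to C3, and both ends of this chain are carbon. C9 gives up H9 and C3 takes it up.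

On the right, the formal charges are gone. N7 is joined by single bonds to C5, to C3 and to the methyl group it already had, and C3 is now a methyl carbon. C9 has become a methylene carbon, double-bonded to C10. In the drawing, C9-C10 rises to a double bond, C8-C5 rises to a double bond, C10-C8 drops to a single bond and N7-C3 drops to a single bond. The formyl group stays on C10 in both structures.

What the drawing leaves open is the place of the transition state, the extent of bond change there and the height of the barrier. As to the conventions, what follows is electronic energy at B3LYP-D3(BJ)/def2-SVP in the gas phase, with each barrier counted from the minimum at the reactant end of the path, wherever nothing else is named. Likewise, the charges are IAO charges and the bond orders are of Wiberg's kind, in the IAO basis. The path runs in one stage.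

Where does the transition state lie? The transition state comes at 45% of the stretch of the path in which the bonds change. How far have the forming and breaking bonds come at that point? At the transition state the two forming and breaking bonds stand, on average, at 42% of their change in bond order; under 40% counts as early and over 60% as late, so it is central; the per cent of the stretch measures something else, the place on the way.

At this saddle point the atom to look at is H9, between C9 and C3. The point at 45% of the stretch of the path in which the bonds change has an electronic energy at B3LYP-D3(BJ)/def2-SVP in the gas phase of 6.0 kcal/mol above the minimum at the reactant end of the path, with 1.44 Å for H9-C3 (bond order 0.40), 1.31 Å for H9-C9 (0.53). How high is the climb to it? The calculation gives a barrier of 6.0 kcal/mol at B3LYP-D3(BJ)/def2-SVP in the gas phase, in electronic energy, above the minimum at the reactant end of the path. Beside it stands a barrier of 8.0 kcal/mol at ωB97M-V/def2-TZVP//B3LYP-D3(BJ)/def2-SVP in the gas phase, in electronic energy, above the minimum at the reactant end of the path.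

Then the bonds to look at are again H9-C3 and H9-C9. The point at 77% of the stretch of the path in which the bonds change has an electronic energy at B3LYP-D3(BJ)/def2-SVP in the gas phase of 4.8 kcal/mol below the minimum at the reactant end of the path, with 1.12 Å for H9-C3 (bond order 0.83), 1.76 Å for H9-C9 (0.11). The point at 77% of that stretch is not the path's end: its energy stands 7.8 kcal/mol above the minimum at the product end of the path. The step has a reaction energy of -12.6 kcal/mol at B3LYP-D3(BJ)/def2-SVP in the gas phase, in electronic energy, between the minima at the two ends of the path.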